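Note to self: keep straight what "the barrier" means for this step.

Start with the drawing. The furan `c1ccc(-[c:6]2[cH:3][cH:5]o[cH:2]2)cc1` carries a phenyl group on C6, and C6 is bonded directly to C2. C2 and C5 are the two ring carbons bonded to the ring oxygen, and each has one hydrogen. The neighbour of C5 is C3, which also has one hydrogen. The aldehyde `FC(F)C[CH:8]=[O:1]` has one hydrogen on C8, along with a methylene group that leads to a difluoromethyl carbon. O1 is the carbonyl oxygen.

The product is `FC(F)C[C@@H:8]1[C@@H:5]2O[C@@H:2]([C:6](c3ccccc3)=[CH:3]2)[O:1]1`. Comparing the two sides, C5-C8 forms and C2-O1 forms, so the ring oxygen ends up bridging C2 and C5. C8-O1 drops to a single bond. C5-C3 and C6-C2 each drop to a single bond, and C3-C6 rises to a double bond, with the phenyl group still on C6. At the transition state the reacting atoms form a ring of six atoms, and the shape is exo.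

The step drawn here, read from left to right, is a hetero-Diels-Alder reaction of a diene with a heterodienophile.

Three questions to work through. How high is the saddle point above the two separated molecules? How far does that number move when the same structures go to other levels? And where does the step end?

Convention for these notes: unless the sentence names something else, read every energy as electronic energy at ωB97M-V/def2-TZVP on geometries from B3LYP-D3(BJ)/def2-SVP in the gas phase and every barrier as measured from the separated molecules.

This step has a barrier of 22.8 kcal/mol at ωB97M-V/def2-TZVP//B3LYP-D3(BJ)/def2-SVP in the gas phase, in electronic energy, above the separated molecules.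

Now for the other levels. Level after level on the same structures (the saddle point and the minima on both sides, from B3LYP-D3(BJ)/def2-SVP), the barrier in electronic energy above the separated molecules in the gas phase reads 20.3 kcal/mol at B3LYP-D3(BJ)/def2-SVP, 24.5 kcal/mol at B3LYP-D3(BJ)/def2-TZVP, 19.7 kcal/mol at M06-2X/6-31G(d), 23.6 kcal/mol at ωB97X-D/6-311+G(d,p) and 22.8 kcal/mol at ωB97M-V/def2-TZVP.

Next, each shift on its own. Going from B3LYP-D3(BJ)/def2-SVP to B3LYP-D3(BJ)/def2-TZVP//B3LYP-D3(BJ)/def2-SVP, in electronic energy in the gas phase, raises the barrier, counted from the separated molecules, by 4.2 kcal/mol. The second comparison is this one: going from B3LYP-D3(BJ)/def2-SVP to M06-2X/6-31G(d)//B3LYP-D3(BJ)/def2-SVP, in electronic energy in the gas phase, moves the barrier, counted from the separated molecules, by 0.6 kcal/mol: the two values count as about the same. For the third, going from B3LYP-D3(BJ)/def2-SVP to ωB97X-D/6-311+G(d,p)//B3LYP-D3(BJ)/def2-SVP, in electronic energy in the gas phase, raises the barrier, counted from the separated molecules, by 3.3 kcal/mol.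

That leaves the question of where the step leads.

The step shows a reaction energy of 8.4 kcal/mol at B3LYP-D3(BJ)/def2-SVP in the gas phase, in electronic energy, between the minima at the two ends of the path.

The path shows a reaction energy of 3.3 kcal/mol at ωB97M-V/def2-TZVP//B3LYP-D3(BJ)/def2-SVP in the gas phase, in electronic energy, between the minima at the two ends of the path.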